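How high a barrier stands in front of this ring closure? We write the step on the board: `c1cc(OC)ccc1[C@H](N(C)C(=O)c1onc(OC[CH:2]=[CH2:4])[c:9]1)C(=O)Nc1ccc(cc1)C(C)(C)C>>c1([C@@H](C(=O)Nc2ccc(C(C)(C)C)cc2)N(C)C(=O)c2[c:9]3[CH2:4][CH:2]COc3no2)ccc(OC)cc1`. In kind, the step is a six-membered ring closure by an aryl radical onto an allyl group.

Let us read the left side. The reactant holds a five-membered ring with oxygen and nitrogen side by side. C9 belongs to that ring and carries the unpaired electron. One ring neighbour of C9 bears the amide carbonyl, and the other bears the oxygen of the allyl group. From that oxygen a methylene group links on to C2, and C2 is double-bonded to the terminal carbon C4. On the right side, C4-C9 forms and C4-C2 drops to a single bond. The unpaired electron sits on C2 there. The product carries a new six-membered ring beside the five-membered one.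

We begin with the allyl double bond, where the computation yields a C4-C2 distance of 1.33 Å at the start of the path. What do we see at the saddle point: how far apart are C4 and C9, and how much has the double bond stretched? We find a C4-C9 distance of 2.42 Å at the saddle point and C4-C2 at 1.34 Å at the saddle point. The new ring has C4-C9 measuring 1.49 Å at the product end of the path and C4-C2 at 1.49 Å in the path's last minimum.

Now we turn to the height of the climb. For the energies, gas-phase free energy (298 K and 1 atm, low modes after Grimme) is meant, counted from the starting minimum. Behind the energies and structures stands OrbMol v2, which is a neural network potential. This ring closure faces a 2.2 kcal/mol barrier. And where does the step finish? We write down a reaction energy of -46.6 kcal/mol, between the two end minima. The path started from a single starting conformer. The potential imitates ωB97M-V/def2-TZVPD.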